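`C[C:2]1(C)[C:9](=O)[O:8][C@@H:3]1CC#N>>C[C:2](C)=[CH:3]CC#N.O=[C:9]=[O:8]`

`C[C:2]1(C)[C:9](=O)[O:8][C@@H:3]1c1ccoc1>>C[C:2](C)=[CH:3]c1ccoc1.O=[C:9]=[O:8]`

The pair shown is made of two reactions of a single class: from left to right as drawn, a loss of carbon dioxide from a beta-lactone ([2+2] cycloreversion to an alkene) each time.

What stays the same in both reactions is the core of the left-hand side: a single beta-lactone molecule built on a four-membered ring. The ring atoms are C2, which carries two methyl groups; the carbonyl carbon C9; the ring oxygen O8; and C3, which carries one hydrogen and the group that varies. The right-hand side of each reaction holds two molecules, an alkene and carbon dioxide. C2-C9 and C3-O8 break, and the ring is gone. C2-C3 rises to a double bond, the double bond of the alkene. O8-C9 rises to a double bond, and C9 leaves as the central carbon of carbon dioxide. The one group that is changed stands on C3, an atom whose bonds change, on the left-hand side and on the right-hand side alike. In the cyanomethyl member, a methylene carbon is bonded to C3 and the cyano group is bonded to that methylene carbon. In the 3-furyl member, a carbon of the furan ring is bonded to C3, with one ring atom between that carbon and the furan oxygen.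

A reaction energy is, for both members, the difference between the separate, relaxed molecules of the two sides, left-hand side subtracted from right-hand side; only the medium changes; the reaction energies stay electronic and at B3LYP-D3(BJ)/def2-SVP; the same structures, those optimised in the gas phase, are used in both media; lower means further towards the negative; at 1.0 kcal/mol or less apart, two reaction energies are too close to call.

The cyanomethyl member's reaction energy in the gas phase amounts to -9.1 kcal/mol, the 3-furyl member's to -11.6 kcal/mol, so that the 3-furyl member lies 2.5 kcal/mol lower.

In a conductor-like polarizable continuum model of toluene the cyanomethyl member shows a reaction energy of -8.0 kcal/mol, the 3-furyl member one of -10.4 kcal/mol: a difference of 2.4 kcal/mol, and the 3-furyl member lies lower.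

On paper, the 3-furyl member's reaction forwards and the cyanomethyl member's backwards add up to an exchange, whose energy is the 3-furyl member's reaction energy less the cyanomethyl member's.

As the medium changes, the cyanomethyl member's reaction energy shifts by +1.1 kcal/mol, the 3-furyl member's by +1.2 kcal/mol; the difference between the two changes by 0.1 kcal/mol, from -2.5 kcal/mol to -2.4 kcal/mol.

In this class, where 196 pairs of 106 reactions are counted, one reaction energy shifts by 1.4 kcal/mol and a pair's difference by 0.3 kcal/mol (median sizes); in eight pairs out of ten the difference changes by 0.5 kcal/mol at most; for the 140 pairs that can be ranked in the gas phase, the ranking in the conductor-like model of toluene is the same in 133, reversed in none and too close to call in 7; that count includes this pair.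

On a further pair from this class, no correction is applied: the difference in the gas phase is taken over in the conductor-like model of toluene, and eight times out of ten that misses by 0.5 kcal/mol or less; the lower member stays the lower in 133 of 140 pairs that can be ranked; the 0.3 kcal/mol of a difference compares with 1.4 kcal/mol for a reaction energy on its own: at least double; the accuracy of the continuum model is not what these counts test.

This pair: a change of 0.1 kcal/mol in the difference, within the 0.5 kcal/mol that covers eight pairs in ten; in the gas phase as in the conductor-like model of toluene, the lower reaction energy belongs to the 3-furyl member.

How often such an estimate holds was counted on some computed cases of the class; for further cases it may hold less often.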